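I start with the ring of six reacting atoms in which the bonds change, and I read it straight from the reaction: `Br[C:8](=[CH2:5])[CH:1]=[O:7].CCO[C:2](C)=[CH2:6]>>CCO[C@:2]1(C)[O:7][CH:1]=[C:8](Br)[CH2:5][CH2:6]1`. The ring runs O7, C1, C8, C5, C6, C2 and back to O7. As drawn, from left to right, this step is a hetero-Diels-Alder reaction of a heterodiene with an alkene. Two bonds form, C5-C6 and O7-C2. C1-O7 drops to a single bond. C8-C1 rises to a double bond. C5-C8 drops to a single bond. C6-C2 drops to a single bond. Bromine stays on C8, and C2 keeps its ethoxy and methyl groups. The transition state is exo, with methyl as the reference group.

One saddle point, several numbers. How high is it in each kind of energy? From where do I count it? I take these in turn.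

I need a convention before any energy. The setting, unless another is named: electronic energy, ωB97M-V/def2-TZVP//B3LYP-D3(BJ)/def2-SVP, the gas phase, with a barrier measured from the separated molecules. On that footing I have a 14.2 kcal/mol barrier at ωB97M-V/def2-TZVP//B3LYP-D3(BJ)/def2-SVP in the gas phase, in electronic energy, above the separated molecules.

Now I add zero-point energy. That brings me to a 15.9 kcal/mol barrier at ωB97M-V/def2-TZVP//B3LYP-D3(BJ)/def2-SVP in the gas phase, in electronic energy with zero-point energy, above the separated molecules. Next I write down a 15.5 kcal/mol barrier at ωB97M-V/def2-TZVP//B3LYP-D3(BJ)/def2-SVP in the gas phase, in enthalpy, above the separated molecules.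

The free energy of activation is the free energy of the saddle point minus that of the starting state at a given temperature and standard state. I commit to a 28.9 kcal/mol barrier at ωB97M-V/def2-TZVP//B3LYP-D3(BJ)/def2-SVP in the gas phase, in free energy (harmonic, 1 atm), above the separated molecules. What about the low modes? Treating them after Grimme, I get a 29.7 kcal/mol barrier at ωB97M-V/def2-TZVP//B3LYP-D3(BJ)/def2-SVP in the gas phase, in free energy (low modes after Grimme, 1 atm), above the separated molecules. The standard state comes next. In the harmonic treatment I note a 27.0 kcal/mol barrier at ωB97M-V/def2-TZVP//B3LYP-D3(BJ)/def2-SVP in the gas phase, in free energy (harmonic, 1 M), above the separated molecules. With the low modes after Grimme I note a 27.8 kcal/mol barrier at ωB97M-V/def2-TZVP//B3LYP-D3(BJ)/def2-SVP in the gas phase, in free energy (low modes after Grimme, 1 M), above the separated molecules.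

That finishes the kinds of energy. Where does the count begin? Two partners can be counted from the separated molecules or from the complex that they form. From the complex, the calculation has a 15.2 kcal/mol barrier at ωB97M-V/def2-TZVP//B3LYP-D3(BJ)/def2-SVP in the gas phase, in electronic energy, above the complex of the two partners. The free energy from that same complex gives an 18.5 kcal/mol barrier at ωB97M-V/def2-TZVP//B3LYP-D3(BJ)/def2-SVP in the gas phase, in free energy (harmonic, 1 atm), above the complex of the two partners. How far apart do the two zeros lie? Counted from the complex of the two partners the barrier in electronic energy at B3LYP-D3(BJ)/def2-SVP in the gas phase is 4.6 kcal/mol higher than counted from the separated molecules. The depth of the complex is no sharp number here: in a double-zeta basis close partners borrow each other's basis functions, and that lowers both the complex and the transition state by a few kcal/mol against the separated molecules.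

Where does the step lead? The step has a reaction energy of -28.9 kcal/mol at B3LYP-D3(BJ)/def2-SVP in the gas phase, in electronic energy, between the minima at the two ends of the path. The path has a reaction energy of -32.3 kcal/mol at ωB97M-V/def2-TZVP//B3LYP-D3(BJ)/def2-SVP in the gas phase, in electronic energy, between the minima at the two ends of the path.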